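Question: what is the barrier of the step below, and which numbers can that one word stand for?

In `C[C:8](Cl)=[C:9]=O`, C8 carries a methyl group and a chlorine atom and is doubly bonded to C9, which is in turn doubly bonded to its oxygen. In `COC(C)=[C:4]=[O:6]`, C4 is doubly bonded to O6 and also to a carbon that carries a methyl group and a methoxy group. The reaction as drawn is `C[C:8](Cl)=[C:9]=O.COC(C)=[C:4]=[O:6]>>CO/C(C)=[C:4]1\[C@:8](C)(Cl)[C:9](=O)[O:6]1`. As drawn, from left to right, this step is a [2+2] cycloaddition of two ketenes to a 4-alkylidene beta-lactone (the diketene type). The product contains a four-membered ring with a carbonyl group in it, and outside the ring a carbon-carbon double bond leads to the carbon with the methyl and methoxy groups. The new bonds are C8-C4 and C9-O6. C8-C9 drops to a single bond, and C4-O6 drops to a single bond.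

From which starting point is the barrier counted, and how high is it from each? What do other levels give on the same geometries? What happens to the number in a continuum solvent?

Take the starting point of the count. Energies are given in electronic energy at ωB97M-V/def2-TZVP//B3LYP-D3(BJ)/def2-SVP in the gas phase, unless something else is named, and a barrier is counted from the separated molecules. The step carries a 13.7 kcal/mol barrier in electronic energy above the separated molecules at ωB97M-V/def2-TZVP//B3LYP-D3(BJ)/def2-SVP in the gas phase. The count has a second starting point. The same saddle point carries an 18.4 kcal/mol barrier in electronic energy above the complex of the two partners at ωB97M-V/def2-TZVP//B3LYP-D3(BJ)/def2-SVP in the gas phase. The two zeros can also be set apart at the level of the geometry. Counted from the complex of the two partners the barrier in electronic energy at B3LYP-D3(BJ)/def2-SVP in the gas phase is 7.4 kcal/mol higher than counted from the separated molecules. One caution: in a basis of this size each partner borrows the other's basis functions once the two are close, which lowers the complex and the transition state by a few kcal/mol against the separated molecules (basis-set superposition).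

Next comes the level of theory, with the geometries left as they are. With the saddle point and the minima on both sides kept as optimised at B3LYP-D3(BJ)/def2-SVP, the barrier in electronic energy above the separated molecules in the gas phase comes to 11.0 kcal/mol at B3LYP-D3(BJ)/def2-SVP, 18.5 kcal/mol at B3LYP/6-31G(d), 11.0 kcal/mol at B3LYP-D3(BJ)/6-31G(d), 13.1 kcal/mol at M06-2X/6-311+G(d,p) and 13.7 kcal/mol at ωB97M-V/def2-TZVP. Each entry can also be read as a shift against the level of the geometry. Going from B3LYP-D3(BJ)/def2-SVP to B3LYP/6-31G(d)//B3LYP-D3(BJ)/def2-SVP, in electronic energy in the gas phase, raises the barrier, counted from the separated molecules, by 7.5 kcal/mol. In the same way, going from B3LYP-D3(BJ)/def2-SVP to B3LYP-D3(BJ)/6-31G(d)//B3LYP-D3(BJ)/def2-SVP, in electronic energy in the gas phase, moves the barrier, counted from the separated molecules, by 0.1 kcal/mol, which counts as about the same. The third shift is this: going from B3LYP-D3(BJ)/def2-SVP to M06-2X/6-311+G(d,p)//B3LYP-D3(BJ)/def2-SVP, in electronic energy in the gas phase, raises the barrier, counted from the separated molecules, by 2.1 kcal/mol.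

What remains is the continuum solvent, taken in two models for each of two solvents. For acetonitrile, going from the gas phase to a conductor-like polarizable continuum model of acetonitrile at B3LYP-D3(BJ)/def2-SVP, in electronic energy, moves the barrier, counted from the separated molecules, by 0.9 kcal/mol, which counts as about the same, and going from the gas phase to the SMD (solvation model based on density) continuum model of acetonitrile at B3LYP-D3(BJ)/def2-SVP, in electronic energy, moves the barrier, counted from the separated molecules, by 0.9 kcal/mol, which counts as about the same. For toluene, going from the gas phase to a conductor-like polarizable continuum model of toluene at B3LYP-D3(BJ)/def2-SVP, in electronic energy, moves the barrier, counted from the separated molecules, by 0.4 kcal/mol, which counts as about the same, and going from the gas phase to the SMD (solvation model based on density) continuum model of toluene at B3LYP-D3(BJ)/def2-SVP, in electronic energy, moves the barrier, counted from the separated molecules, by 0.1 kcal/mol, which counts as about the same.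

The last question is where the step leads. The step closes with a reaction energy in electronic energy between the minima at the two ends of the path at B3LYP-D3(BJ)/def2-SVP in the gas phase that comes to -38.3 kcal/mol. Beside it stands a reaction energy in electronic energy between the minima at the two ends of the path at ωB97M-V/def2-TZVP//B3LYP-D3(BJ)/def2-SVP in the gas phase that comes to -41.0 kcal/mol.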